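`COc1cc[c:8]([F:2])[c:9](-[c:7]2[cH:4]cc([C@H]3CCc4ccc([C@@H](CC(=O)O)C5CC5)cc4O3)c[c:10]2[C:3]#N)[cH:5]1`

The bond that turns is C9-C7, the single bond joining the two benzene rings of `COc1cc[c:8]([F:2])[c:9](-[c:7]2[cH:4]cc([C@H]3CCc4ccc([C@@H](CC(=O)O)C5CC5)cc4O3)c[c:10]2[C:3]#N)[cH:5]1`. No bond forms or breaks: this is a rotation about the bond linking two aromatic rings, through the plane. The ring holding C9 carries a methoxy group on the carbon beyond C5. The ring holding C7 carries, at the position opposite C7, a fused bicyclic unit, attached through the ring carbon beside its oxygen. The benzene ring of that unit bears a side chain in which one carbon holds a cyclopropyl ring and an arm ending in a carboxylic acid. All of this lies at the far ends of the molecule, away from the turning bond. The source of energies and coordinates is OrbMol v2, a neural network potential. Next to the axis, C5 bears a hydrogen, C8 bears a fluorine, C4 bears a hydrogen and C10 bears a cyano group. Going through the plane brings C8 past C4 and C5 past C10.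

The drawing leaves several matters open. How far does the twist run on its way through the plane? Which of the two meetings comes tighter at the transition state? Do the bond C9-C7 and the angle at C7 respond? What does the passage cost, and do the two ends lie level?

The twist about C9-C7 goes from about 50° through 0° in the transition structure to about 50°. At the saddle point the torsion angle C8-C9-C7-C10 comes to 180°. Where C8 passes C4, F2···H4 closes to 1.96 Å at the saddle point. Where C5 passes C10, H5···C3 closes to 2.09 Å at the saddle point. The frame around the axis answers next. The angle C9-C7-C10 runs from 122° through 125° at the saddle to 122°. C9-C7 reads 1.50 Å in the transition state, against 1.48 Å in the first minimum and 1.48 Å in the second minimum. The potential imitates ωB97M-V in def2-TZVPD. The energies belong to the same path, with the same drawing at both of its ends. The scale is gas-phase electronic energy, from the starting form. The way from the first minimum to the transition state carries a barrier of 7.1 kcal/mol. The barrier belongs to a single initial conformer. End minus start comes to 0.1 kcal/mol, and the two count as level. The drawing offers a second route through the plane, with the neighbours paired the other way. Only this passage was computed, not the one that brings C8 past C10.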